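Two bonds have to form in `FC(F)(F)[C:9]#[N+:7][O-:4].FC(F)[C:5](C(F)(F)F)=[O:1]>>FC(F)[C@@:5]1(C(F)(F)F)[O:4][N:7]=[C:9](C(F)(F)F)[O:1]1`: C9-O1 and O4-C5, and no bond has to break outright. The step drawn here, read from left to right, is a 1,3-dipolar cycloaddition of a nitrile oxide to a carbonyl group. Partner A is `[O-:4][N+:7]#[C:9]C(F)(F)F`, which bears O4, N7 and C9, and partner B is `[O:1]=[C:5](C(F)F)C(F)(F)F`, which bears O1 and C5.

Let us read along the drawing. C9 carries a trifluoromethyl group and stands in a triple bond to N7, which bears the formal plus charge, while O4 bears the formal minus charge. C5 carries a trifluoromethyl group and a difluoromethyl group, and O1-C5 drops to a single bond. On the right, C9-N7 is a double bond, and C5, O4, N7, C9 and O1 make a five-membered ring.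

So we put our questions on the board. How close are the two pairs of atoms at the transition state, and how far has each new bond come there? Where does that point lie between the two ends? How high is the climb, and where does the step end?

We begin with the distances. In the optimised structure, C9-O1 at the transition state, 1.97 Å, is shorter than O4-C5, 2.11 Å. For the finished ring we write down C9-O1 at 1.35 Å at the product end of the path and O4-C5 at 1.42 Å.

To speak of progress we need a yardstick: by bond order is meant the Wiberg bond order in the IAO basis, by charge the IAO charge, at B3LYP-D3(BJ)/def2-SVP. C9-O1 has made 29% of its change in bond order at the transition state, and O4-C5 has made 30% of its change in bond order. Beside these we note a synchronicity of 0.98 at the transition state. And the bonds that are already on the board? The saddle point has a C9-N7 bond order of 2.17 at the transition state, an O1-C5 bond order of 1.59 and an O4-N7 bond order of 1.36. Where, then, does this point lie? This is an early transition state, and the path has a single stage.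

Which pairing of frontier orbitals has the narrower gap? The gap from the HOMO of partner A to the LUMO of partner B at B3LYP-D3(BJ)/def2-SVP, 5.7 eV, is smaller than the gap from the HOMO of partner B to the LUMO of partner A at B3LYP-D3(BJ)/def2-SVP, 7.6 eV.

Now the energies. Barriers are counted from the complex of the two partners; unless something else is named they are given in electronic energy, in the gas phase, at ωB97M-V/def2-TZVP//B3LYP-D3(BJ)/def2-SVP. The calculation gives a barrier of 15.0 kcal/mol in electronic energy above the complex of the two partners at ωB97M-V/def2-TZVP//B3LYP-D3(BJ)/def2-SVP in the gas phase.

What does it cost to bend each partner into shape? The electronic distortion energy of partner A at B3LYP-D3(BJ)/def2-SVP in the gas phase, 23.8 kcal/mol, is larger than that of partner B, 5.9 kcal/mol. For the whole balance, the 23.8 kcal/mol of electronic energy to distort partner A, the 5.9 kcal/mol of electronic energy to distort partner B and the electronic interaction energy of -23.1 kcal/mol between them add up to the barrier of 6.6 kcal/mol in electronic energy above the separated molecules at B3LYP-D3(BJ)/def2-SVP in the gas phase.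

And where does the step end? We arrive at a reaction energy of -39.9 kcal/mol in electronic energy between the minima at the two ends of the path at ωB97M-V/def2-TZVP//B3LYP-D3(BJ)/def2-SVP in the gas phase.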